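Let us stand at the reactant end of the path, with every bond still as drawn, and simply read the structure `[H]/N=[C:6](\[C:1](N)=[C:9](C)C)[NH2:8]`. C6 is the carbon that carries the imine nitrogen by a double bond and the amino nitrogen N8 by a single bond. C6 is also joined to C1. C1 bears an amino group of its own and is drawn with a double bond to C9, and C9 carries two methyl groups. So we have a chain of four atoms, N8, C6, C1, C9, with N8 at one end and C9 at the other.

Now the product, `[H]/N=[C:6]1\[C-:1](N)[C:9](C)(C)[NH2+:8]1`. The new bond C9-N8 forms, and with it the chain of four atoms closes into a ring of four atoms. N8 keeps both of its hydrogens and now has four bonds, so it is drawn with a positive formal charge. C1-C9 drops to a single bond, and C1 is drawn with a negative formal charge. The whole change on the board is `[H]/N=[C:6](\[C:1](N)=[C:9](C)C)[NH2:8]>>[H]/N=[C:6]1\[C-:1](N)[C:9](C)(C)[NH2+:8]1`.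

What do we want to know as we walk along? How high is the climb? Where on the path does the transition state lie? How far has the ring-closing bond come by then? Is there one stage to this path or several?

We need two conventions before any number goes on the board. For the bonds, by bond order is meant the Wiberg bond order in the IAO basis. For the energies, energies are given in electronic energy at B3LYP-D3(BJ)/def2-SVP in the gas phase, unless something else is named, and a barrier is counted from the minimum at the reactant end of the path.

We begin the walk with the shape of the path as a whole, where the calculation tells us that the path has a single stage.

The thing to watch is the gap between the two chain ends, the amino nitrogen and the carbon with the two methyl groups. Our opening stop lies near the middle of the stretch, and the calculation finds that at 51% of the stretch of the path in which the bonds change the electronic energy at B3LYP-D3(BJ)/def2-SVP in the gas phase is 60.8 kcal/mol above the minimum at the reactant end of the path, with C9-N8 at 2.04 Å (bond order 0.33).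

When does the new bond cross its midpoint? By the calculation, C9-N8 is half changed at 60% of the stretch of the path in which the bonds change.

Next we ask where the top is. The calculation finds that the transition state comes at 68% of that stretch, and judged by how far the bond changes have come, the transition state is late.

How high is that top? The calculation gives a 63.7 kcal/mol barrier in electronic energy above the minimum at the reactant end of the path at B3LYP-D3(BJ)/def2-SVP in the gas phase. A single-point energy on the same geometries gives a 63.7 kcal/mol barrier in electronic energy above the minimum at the reactant end of the path at ωB97M-V/def2-TZVP//B3LYP-D3(BJ)/def2-SVP in the gas phase.

One more stop remains, on the product side of the top. There we look again at the same two atoms, now as neighbours in the ring of four, and at the energy that goes with them. The calculation finds that at 76% of the stretch of the path in which the bonds change the electronic energy at B3LYP-D3(BJ)/def2-SVP in the gas phase is 62.9 kcal/mol above the minimum at the reactant end of the path, with C9-N8 at 1.82 Å (bond order 0.65).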